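What changes in the cycloaddition of methyl azide when the 4-bromophenyl group on the alkyne gives way to an oxazol-2-yl group?

Let us start with what the drawing gives you. One member of the pair is `C[N:8]=[N+:5]=[N-:6].Brc1ccc([C:9]#[CH:2])cc1>>C[n:8]1[n:5][n:6][cH:2][c:9]1-c1ccc(Br)cc1`, and the other uses the alkyne `[CH:2]#[C:9]c1ncco1` in the same place. In both, the methyl group sits on N8 at one end of the azide, and N6 stands bare at the other end. On the alkyne, C2 carries only its hydrogen, and the varied group sits directly on C9. The change is therefore made on an atom that gains a bond. Two bonds form, N8-C9 and N6-C2, and the product is a ring of five atoms, three of them nitrogen.

From these structures the forecaster reasoned that the attack of N6 on C2 would be helped if the group on C9 pulled electron density from the alkyne. The forecaster judged the 4-bromophenyl ring to be nearly neutral, while it thought the oxazol-2-yl ring would act as an acceptor toward the triple bond. The forecaster concluded that the oxazol-2-yl member should have the lower barrier, and it guessed the size of the gap as well.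

Unless something else is named, an energy here is an electronic energy at ωB97M-V/def2-TZVP on geometries from B3LYP-D3(BJ)/def2-SVP in the gas phase and a barrier is counted from the separated molecules. The blind forecast that the oxazol-2-yl member would have the lower barrier holds: the barrier in electronic energy above the separated molecules at ωB97M-V/def2-TZVP//B3LYP-D3(BJ)/def2-SVP in the gas phase for the oxazol-2-yl member, 16.4 kcal/mol, is lower than that for the 4-bromophenyl member, 19.0 kcal/mol. As for the size of the gap, the blind forecast of 2.0 kcal/mol for the gap by which the oxazol-2-yl member would lie below the other, both barriers taken in electronic energy above the separated molecules at ωB97M-V/def2-TZVP//B3LYP-D3(BJ)/def2-SVP in the gas phase, came out 0.6 kcal/mol too small, which counts as a hit. In the calculation, the barrier in electronic energy above the separated molecules at ωB97M-V/def2-TZVP//B3LYP-D3(BJ)/def2-SVP in the gas phase of the 4-bromophenyl member lies 2.6 kcal/mol above that of the oxazol-2-yl member.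

Now look at each transition state, and take the two new bonds in turn. By bond order is meant the Wiberg bond order in the IAO basis, by charge the IAO charge, at B3LYP-D3(BJ)/def2-SVP. The changed group stands on C9, so begin with N8-C9, and then go to N6-C2 at the other end of the ring. The two members are about the same in the share of its change in bond order that N8-C9 has made, the share of its change in bond order that N6-C2 has made and the charge on N6, all at the transition state. Within each member, the two bonds compare like this: at the transition state of the 4-bromophenyl member, N6-C2 and N8-C9 are about equally far along, and at the transition state of the oxazol-2-yl member, N6-C2 and N8-C9 are about equally far along. As for the position on the path, the transition state is early in both members.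

The charges come next. On C9, which carries the changed group, the charge on C9 at the transition state of the oxazol-2-yl member, -0.05 e, is more negative than that at the transition state of the 4-bromophenyl member, -0.02 e. At N8, the atom that meets C9, the charge on N8 at the transition state of the 4-bromophenyl member, -0.20 e, is more negative than that at the transition state of the oxazol-2-yl member, -0.17 e. At C2, the oxazol-2-yl member shows -0.19 e on C2 at the transition state of the oxazol-2-yl member, and the 4-bromophenyl member shows -0.21 e on C2 at the transition state of the 4-bromophenyl member.

At the end of the step, the reaction energy in electronic energy between the separate, relaxed molecules of the two sides at ωB97M-V/def2-TZVP//B3LYP-D3(BJ)/def2-SVP in the gas phase for the oxazol-2-yl member, -80.1 kcal/mol, is lower than that for the 4-bromophenyl member, -74.2 kcal/mol. Back at the barriers, the barrier in electronic energy above the separated molecules at B3LYP-D3(BJ)/def2-SVP in the gas phase for the 4-bromophenyl member, 13.3 kcal/mol, is higher than that for the oxazol-2-yl member, 10.2 kcal/mol.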